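In `C[N-:8][N+:3]#[C:5]C(F)(F)F` a trifluoromethyl group sits on C5, the neighbouring N3 carries the formal plus charge, and N8 carries a methyl group and the formal minus charge. In `C[Si](C)(C)O[CH:7]=[CH2:6]` C7 bears the trimethylsilyloxy group and C6 is a methylene end. The step as drawn is `C[N-:8][N+:3]#[C:5]C(F)(F)F.C[Si](C)(C)O[CH:7]=[CH2:6]>>C[Si](C)(C)O[C@H:7]1[C:5](C(F)(F)F)=[N:3][N:8](C)[CH2:6]1`.

The step drawn here, read from left to right, is a 1,3-dipolar cycloaddition of a nitrile imine to an alkene.

C5-C7 and N8-C6 are the two bonds that form, C7-C6 drops to a single bond, and N3-C5 drops from a triple to a double bond. C7, C5, N3, N8 and C6 are then linked in a ring of five atoms. One saddle point lies between the two ends of this step. What number does its barrier take, and what does that number depend on?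

A convention comes first: here the level is ωB97M-V/def2-TZVP//B3LYP-D3(BJ)/def2-SVP in the gas phase, energies are told in electronic energy and a barrier is measured from the separated molecules, save where something else is named. On that footing the step has a 10.3 kcal/mol barrier above the separated molecules, in electronic energy at ωB97M-V/def2-TZVP//B3LYP-D3(BJ)/def2-SVP in the gas phase.

What happens when the kind of energy changes? The next kind brings an 11.1 kcal/mol barrier above the separated molecules, in electronic energy with zero-point energy at ωB97M-V/def2-TZVP//B3LYP-D3(BJ)/def2-SVP in the gas phase. One kind further on stands a 10.5 kcal/mol barrier above the separated molecules, in enthalpy at ωB97M-V/def2-TZVP//B3LYP-D3(BJ)/def2-SVP in the gas phase.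

The next quantity is the one that enters the rate constant of a step: the height of the saddle point once the heat of activation and the entropy of activation, weighted by the temperature, are both counted. The calculation assigns this step a 25.4 kcal/mol barrier above the separated molecules, in free energy (harmonic, 1 atm) at ωB97M-V/def2-TZVP//B3LYP-D3(BJ)/def2-SVP in the gas phase. Another treatment of the low modes leads to a 25.8 kcal/mol barrier above the separated molecules, in free energy (low modes after Grimme, 1 atm) at ωB97M-V/def2-TZVP//B3LYP-D3(BJ)/def2-SVP in the gas phase. A change of standard state leads to a 23.5 kcal/mol barrier above the separated molecules, in free energy (harmonic, 1 M) at ωB97M-V/def2-TZVP//B3LYP-D3(BJ)/def2-SVP in the gas phase and a 24.0 kcal/mol barrier above the separated molecules, in free energy (low modes after Grimme, 1 M) at ωB97M-V/def2-TZVP//B3LYP-D3(BJ)/def2-SVP in the gas phase.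

From where is the count taken? All the barriers so far start at the separated molecules. The two partners also form a complex, and this offers a second zero. From it the step has a 15.5 kcal/mol barrier above the complex of the two partners, in electronic energy at ωB97M-V/def2-TZVP//B3LYP-D3(BJ)/def2-SVP in the gas phase. The complex serves as zero for the free energy too, with a 16.2 kcal/mol barrier above the complex of the two partners, in free energy (low modes after Grimme, 1 atm) at ωB97M-V/def2-TZVP//B3LYP-D3(BJ)/def2-SVP in the gas phase.

A further comparison of the two zeros comes from the geometry calculation. Counted from the complex of the two partners the barrier in electronic energy at B3LYP-D3(BJ)/def2-SVP in the gas phase is 9.1 kcal/mol higher than counted from the separated molecules. The depth of the complex is no sharp number here: in a double-zeta basis close partners borrow each other's basis functions, and that lowers both the complex and the transition state by a few kcal/mol against the separated molecules.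

Where does the step lead?

The path has a reaction energy of -63.6 kcal/mol between the minima at the two ends of the path, in electronic energy at ωB97M-V/def2-TZVP//B3LYP-D3(BJ)/def2-SVP in the gas phase.

The geometry calculation has a reaction energy of -57.9 kcal/mol between the minima at the two ends of the path, in electronic energy at B3LYP-D3(BJ)/def2-SVP in the gas phase.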